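`CO[C:8](=[CH2:4])[N-:5][N+:1]#[C:2]c1ccc(C#N)cc1`

The drawing breaks no bond outright, and the one bond we have to make is C2-C4. On the board we have `CO[C:8](=[CH2:4])[N-:5][N+:1]#[C:2]c1ccc(C#N)cc1>>CO[C:8]1=[N:5][N:1]=[C:2](c2ccc(C#N)cc2)[CH2:4]1`.

The step drawn here, read from left to right, is a 1,5-electrocyclisation of an N-vinyl nitrile imine.

Let us read the left-hand side slowly, atom by atom. C8 carries the methoxy group and stands in a double bond to the methylene end, C4. C8 is also bonded to N5, which bears the formal negative charge. N5 is bonded to N1, which bears the formal positive charge, and N1 is triply bonded to C2. C2 carries the aryl ring, with the cyano group at its para position.

Now the right-hand side. The formal charges are gone, and the molecule holds a new five-membered ring. Going round it we meet C2, C4, C8, N5 and N1. The drawing asks for more than the new bond. C8-C4 drops to a single bond, N5-C8 rises to a double bond, and C2-N1 goes from triple to double. The methoxy group stays on C8, the aryl ring stays on C2, and C4 keeps its two hydrogens on both sides of the arrow.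

Three things are open for us: the place of the transition state on the path, the height of the climb, and the progress of C2-C4 at that point.

We need our terms on the board before we walk the path: what follows is electronic energy at B3LYP-D3(BJ)/def2-SVP in the gas phase, with each barrier counted from the minimum at the reactant end of the path, wherever nothing else is named. The bond orders are of Wiberg's kind, in the IAO basis.

We set off from the reactant end and keep our eyes on C2 and C4. Where does the transition state lie? The transition state is reached at 27% of the stretch of the path in which the bonds change. And how do C2 and C4 stand there? 27% of the way along the stretch of the path in which the bonds change, the electronic energy at B3LYP-D3(BJ)/def2-SVP in the gas phase lies 13.7 kcal/mol above the minimum at the reactant end of the path; C2-C4 measures 2.50 Å (bond order 0.28).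

How high is that climb? The calculation puts it at a 13.7 kcal/mol barrier at B3LYP-D3(BJ)/def2-SVP in the gas phase, in electronic energy, above the minimum at the reactant end of the path. Right beside it we write a 10.8 kcal/mol barrier at ωB97M-V/def2-TZVP//B3LYP-D3(BJ)/def2-SVP in the gas phase, in electronic energy, above the minimum at the reactant end of the path.

How far has C2-C4 come at the transition state? Early or late is judged here by the bond order: the forming bond has come 24% of its way at the transition state (early under 40%, late over 60%), which makes it early; the place on the way, in per cent of the stretch, is a second measure. And where on the stretch does C2-C4 reach its midpoint? C2-C4 is half changed at 47% of the stretch of the path in which the bonds change.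

Along the path the bonds change in one stage.

Then we look again at C2-C4: 99% of the way along the stretch of the path in which the bonds change, the electronic energy at B3LYP-D3(BJ)/def2-SVP in the gas phase lies 28.8 kcal/mol below the minimum at the reactant end of the path; C2-C4 measures 1.67 Å (bond order 0.96).

The point at 99% of that stretch is not the path's end: its energy stands 17.7 kcal/mol above the minimum at the product end of the path.

The calculation gives a reaction energy of -46.5 kcal/mol at B3LYP-D3(BJ)/def2-SVP in the gas phase, in electronic energy, between the minima at the two ends of the path. B3LYP-D3(BJ)/def2-SVP puts this step's reaction energy too high: on the same geometries ωB97M-V/def2-TZVP gives -58.3 kcal/mol.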